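The ring of `O=[c:3]1[o:1][c:6](-c2cccc(-c3ccc(Br)cc3)c2)[n:7][s:4]1` has five atoms, in the order O1, C3, S4, N7, C6. Its two carbons carry different groups. C3 stands between O1 and S4 and bears an exocyclic carbonyl oxygen, which gives this carbon three bonded heteroatoms and no carbon neighbour. C6 stands between O1 and N7 and bears the one carbon substituent of the ring, a phenyl ring. That phenyl ring has a second phenyl ring at its meta position, and this outer ring holds a bromine para to the link between the two. N7 and S4 carry no substituent; each is bonded to its two ring neighbours alone. The reaction as drawn is `O=[c:3]1[o:1][c:6](-c2cccc(-c3ccc(Br)cc3)c2)[n:7][s:4]1>>O=[C:3]=[O:1].Brc1ccc(-c2cccc([C:6]#[N+:7][S-:4])c2)cc1`. The step drawn here, read from left to right, is a loss of carbon dioxide from a 1,3,4-oxathiazol-2-one to a nitrile sulfide. Two bonds of the ring break, C6-O1 and S4-C3. Cutting them divides the ring into a fragment of two ring atoms, O1 and C3, and a fragment of three, C6, N7 and S4. The fragment with O1 and C3 is `O=[C:3]=[O:1]`: C3 now bears two oxygens, and C3-O1 is a double bond. The other fragment is the open chain of `[S-:4][N+:7]#[C:6]c1cccc(-c2ccc(Br)cc2)c1`, in which C6 is triple-bonded to N7. N7 bears a formal positive charge, and S4, now terminal, bears a formal negative charge. C6 keeps its aryl substituent, and the nitrogen-sulfur bond stands on both sides of the arrow. Both barriers are electronic energies in the gas phase, counted from the reactant at its lowest located minimum, on geometries from B3LYP-D3(BJ)/def2-SVP. At M06-2X/def2-TZVP this step's barrier is 40.7 kcal/mol, at ωB97M-V/def2-TZVP 41.8 kcal/mol: a move by +1.1 kcal/mol. That move has a median of +1.1 kcal/mol in its class (170 steps computed alike) and runs from +0.7 kcal/mol to +1.2 kcal/mol in eight of ten: this step lies inside that span. What to allow for on a next step of this class computed alike: 0.4 kcal/mol around the barrier at M06-2X/def2-TZVP with the class's median added, as in eight of ten or more of these steps. On this step itself 40.7 kcal/mol with the median added gives 41.8 kcal/mol, 0.0 kcal/mol from the 41.8 kcal/mol at ωB97M-V/def2-TZVP: within that allowance; with nothing added the two barriers lie 1.1 kcal/mol apart; this step is itself among the 170 steps counted.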